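The forecaster thought first of a fragmentation that does everything in one move. I want to follow that thought, so I start with the structures. The reactant is `C/N=[C:3]1\[O:8][CH2:9][O:7][CH2:5]1`. It is a five-membered ring with two ring oxygens, O7 and O8, joined through the methylene carbon C9. C3 carries the exocyclic imine. C5 sits next to C3 and carries H5. The products are `C/N=[CH:3]/[CH:5]=[O:7]` and `[O:8]=[CH2:9]`.

I list what must happen. C3-O8 breaks. O7-C9 breaks. C5-H5 breaks. C3-H5 forms. C5-O7 rises to a double bond. C9-O8 rises to a double bond. That is the whole ledger, and I commit to it.

Now the forecaster's reasoning. The forecaster reasoned that a hydrogen shift tied to two carbon-oxygen cleavages would be costly in a neutral closed-shell ring. It expected the sigma bonds to be partly broken while the new pi bonding would still be undeveloped. The forecaster concluded that the barrier should be the kind seen for thermal pericyclic fragmentations of saturated heterocycles. For the geometry, the forecaster judged the acetal-type bond at C9 to be the weaker and more polarized one, and it expected the lone pairs on O8 to help push it open. That bond should therefore be strongly stretched, in the forecaster's view. The forecaster thought the cleavage at C3 was tied to the arrival of the hydrogen, and it expected that bond to be broken partway too. With both cleavages partway and the hydrogen in flight, the forecaster expected a saddle point midway between the two ends.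

Now I go to the calculation, geometry first. The reacting atoms form a ring of six atoms at the saddle point. I take the acetal bond. The optimised structures have O7-C9 measuring 1.40 Å at the reactant end of the path and O7-C9 measuring 1.56 Å at the transition state. On that length, the forecast of 1.95 Å for O7-C9 is 0.39 Å longer than the calculated value.

Next the bond at the imine carbon. Here I find C3-O8 measuring 1.37 Å at the reactant end of the path and then C3-O8 measuring 1.64 Å at the transition state. The forecast of 2.05 Å for C3-O8 is 0.41 Å longer than the calculated value.

I check the two against each other: C3-O8 at the transition state, 1.64 Å, is longer than O7-C9, 1.56 Å.

Now the hydrogen. The saddle point shows C3-H5 measuring 1.25 Å at the transition state and C5-H5 measuring 1.70 Å. As for the timing of these two, along the path C5-H5 and C3-H5 change together.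

How far has each bond come? I need a convention: charges are IAO charges and bond orders are Wiberg bond orders in the IAO basis, at B3LYP-D3(BJ)/def2-SVP. For the hydrogen pair, C5-H5 has covered 74% of the way to its product bond order at the transition state, and C3-H5 has covered 64% of the way to its product bond order. For the ring bonds, C3-O8 has covered 43% of the way to its product bond order, and O7-C9 has covered 27% of the way to its product bond order. Across hydrogen and acetal, along the path C5-H5 changes before O7-C9. The spread is captured by a synchronicity of 0.78 at the transition state. The path itself is simple: the path has a single stage. Then the overall measure: on average the four forming and breaking bonds stand at 52% of their change in bond order at the transition state. Where the saddle point sits along the way is the next question, and the blind forecast that the transition state would be central holds: the transition state is central.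

Last, the energies. Before any of them, the convention: the level is ωB97M-V/def2-TZVP//B3LYP-D3(BJ)/def2-SVP in the gas phase and the energies are given in electronic energy, unless something else is named; a barrier is counted from the minimum at the reactant end of the path. The two ends of the path are separated by a reaction energy of 23.6 kcal/mol in electronic energy between the minima at the two ends of the path at ωB97M-V/def2-TZVP//B3LYP-D3(BJ)/def2-SVP in the gas phase. I look at the climb with the other two functionals. One computation yields an 82.0 kcal/mol barrier in electronic energy above the minimum at the reactant end of the path at B3LYP-D3(BJ)/def2-SVP in the gas phase. Another yields an 87.2 kcal/mol barrier in electronic energy above the minimum at the reactant end of the path at M06-2X/def2-TZVP//B3LYP-D3(BJ)/def2-SVP in the gas phase. The reference value is an 84.9 kcal/mol barrier in electronic energy above the minimum at the reactant end of the path at ωB97M-V/def2-TZVP//B3LYP-D3(BJ)/def2-SVP in the gas phase. For this height, the blind forecast of 52.0 kcal/mol for the barrier in electronic energy above the minimum at the reactant end of the path at ωB97M-V/def2-TZVP//B3LYP-D3(BJ)/def2-SVP in the gas phase lies 32.9 kcal/mol under the calculated value.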